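`[CH2:3]1[C@@H](CC[CH2:5][N:6]1[C:4]([c:2]1ccc(Nc2ccc(cc2)Cl)nn1)=[O:1])C`

Every bond stays the same on both sides of this step. The piperidine ring stays whole, with its methyl group on the ring carbon bonded to C3. The diazine ring stays on C4, and the chlorophenyl amino arm stays on the far side of that ring. Start and end share one drawing: `[CH2:3]1[C@@H](CC[CH2:5][N:6]1[C:4]([c:2]1ccc(Nc2ccc(cc2)Cl)nn1)=[O:1])C`

The moving part is C4-N6. What happens here is a turn about the carbon-nitrogen bond of a tertiary amide. I track O1 on C4, and the ring carbons C3 and C5 on N6. The energies and coordinates come from OrbMol v2, a neural network potential. C3 and C5 trade places: C3 is on the side of O1 in the starting form, C5 in the final form.

The forecaster saw the drawing, the type of step and a note on the start, and no number. It took C4-N6 as a partial double bond, held by the nitrogen lone pair giving into the carbonyl, and reasoned that turning the ring nitrogen out of line broke that donation and set most of the barrier. It judged the end states nearly equal, as C3 and C5 were both ring methylene carbons, and placed the methyl one carbon beyond C3, where it tilted the balance a little and hardly touched the height. It thought the electron-poor diazine ring pulled density from C4 and strengthened the amide donation a little, while the anilino group gave some back through the ring. It reckoned that crowding against the piperidine carbon on its side twisted the diazine ring out of the amide plane in the starting form, and that at the transition state the nitrogen substituents moved away, letting that ring lie almost in the carbonyl plane and conjugate with it. With that relief, and with the ring nitrogen next to C2 easing the crowding, it placed the barrier below that of simple dialkyl amides. The gas phase, with nothing around the molecule to favour the polar starting form, pushed the barrier down further, and it pictured the nitrogen pyramidalizing and C4-N6 stretching at the transition state.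

Now I turn to the calculation. The zero is the first minimum, in gas-phase electronic energy. From the start I read a climb of 16.3 kcal/mol to the saddle point. The path began from a single initial conformer. The end lies at -0.4 kcal/mol against the start, which counts as level. OrbMol v2 was trained to match ωB97M-V with def2-TZVPD.

Now the geometry. The torsion angle O1-C4-N6-C5 goes from about -165° through 62° at the top of the barrier to about 0°. The torsion O1-C4-N6-C3 is about 5° in the starting form, -60° at the top of the barrier and about 160° in the final form. At the top of the barrier both groups on N6 lean toward O1, one on each face of the carbonyl plane. C4-N6 passes from 1.35 Å through 1.44 Å at the top of the barrier to 1.35 Å. The sum of the three bond angles at N6 moves from 359° through about 330° at the top of the barrier to 356°. I check the carbonyl next. C4-O1 runs from 1.23 Å in the starting form to 1.20 Å at the top of the barrier and to 1.23 Å in the final form. C4-C2 is 1.50 Å at the top of the barrier, against 1.51 Å in the starting form and 1.51 Å in the final form. C4-C2 turns as well on the way. Only one of the two ways over the top was followed.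

I hold the forecast against these numbers. The guess of 14.5 kcal/mol for the barrier was 1.8 kcal/mol too low. For the axis at the transition state the guess, 1.44 Å, equals what was computed.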